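The frontier orbital energies open this case, and the two molecules need names for that: partner A is `C[C:2]#[N+:4][S-:1]`, which bears S1, C2 and N4, and partner B is `[O:8]=[CH:6]c1cccs1`, which bears C6 and O8. The calculation places the HOMO of partner A at -5.7 eV at B3LYP-D3(BJ)/def2-SVP and the LUMO of partner A at -0.2 eV at B3LYP-D3(BJ)/def2-SVP. Partner B has the HOMO of partner B at -7.1 eV at B3LYP-D3(BJ)/def2-SVP and the LUMO of partner B at -2.1 eV at B3LYP-D3(BJ)/def2-SVP.

The step in question is `C[C:2]#[N+:4][S-:1].c1csc([CH:6]=[O:8])c1>>C[C:2]1=[N:4][S:1][O:8][C@@H:6]1c1cccs1`. As drawn, from left to right, this step is a 1,3-dipolar cycloaddition of a nitrile sulfide to a carbonyl group. This way round is computed here as a rival to the other one; whether partners of these two kinds take it in an experiment is not said here.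

Reading the drawing, partner A carries a methyl group on C2, a formal positive charge on N4 and a formal negative charge on S1. Partner B is an aldehyde: C6 bears a hydrogen and a thiophene ring and is double-bonded to O8. Two bonds form, C2-C6 and S1-O8, and none is drawn as breaking. The product holds a five-membered ring. In that product, C2-N4 is drawn as a double bond in place of the triple bond, and C6-O8 drops to a single bond.

Three questions are open. How far apart are the reacting atoms at the saddle point? How far has each bond changed there? Which partner supplies charge?

The optimised saddle point has 1.95 Å for C2-C6 and 2.38 Å for S1-O8 at the transition state. The closed ring has C2-C6 measuring 1.54 Å at the product end of the path, with S1-O8 measuring 1.73 Å.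

To follow the bonds themselves, note that charges are IAO charges and bond orders are Wiberg bond orders in the IAO basis, at B3LYP-D3(BJ)/def2-SVP. The saddle point has a C2-C6 bond order of 0.46 at the transition state and an S1-O8 bond order of 0.31. C2-C6 stands at 49% of its change in bond order, and S1-O8 stands at 37% of its change in bond order. The two forming bonds have made 43% of their change in bond order on average, and this is a central transition state. The path has a single stage. The carbon-nitrogen and carbon-oxygen multiple bonds stand at a C2-N4 bond order of 2.01 at the transition state and a C6-O8 bond order of 1.46.

Now the charge. The gap from the HOMO of partner A to the LUMO of partner B at B3LYP-D3(BJ)/def2-SVP, 3.7 eV, is smaller than the gap from the HOMO of partner B to the LUMO of partner A at B3LYP-D3(BJ)/def2-SVP, 6.9 eV. Partner A has given up 0.24 e of charge at the transition state. The sulfur end of partner A carries -0.16 e on S1 at the reactant end of the path and 0.25 e on S1 at the transition state. The carbonyl carbon of partner B carries 0.25 e on C6 at the reactant end of the path and 0.13 e on C6 at the transition state.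

How high is the climb to this saddle point, and where does the step end? What follows is free energy (low modes after Grimme, 1 M) at ωB97M-V/def2-TZVP on geometries from B3LYP-D3(BJ)/def2-SVP in the gas phase wherever nothing else is named, with each barrier counted from the complex of the two partners. The climb comes to a barrier of 28.0 kcal/mol in free energy (low modes after Grimme, 1 M) above the complex of the two partners at ωB97M-V/def2-TZVP//B3LYP-D3(BJ)/def2-SVP in the gas phase. The step closes with a reaction energy in free energy (low modes after Grimme, 1 M) between the minima at the two ends of the path at ωB97M-V/def2-TZVP//B3LYP-D3(BJ)/def2-SVP in the gas phase that comes to -10.2 kcal/mol.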